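`c1cc(nc2c1[n:9]ccc2)-c1sc(nc1-c1cc(ccc1)C)N.[CH3:8][Cl:7]`

We have one bond to make and one to break, N9-C8 and C8-Cl7, and the labels belong to this reaction: `c1cc(nc2c1[n:9]ccc2)-c1sc(nc1-c1cc(ccc1)C)N.[CH3:8][Cl:7]>>Nc1sc(-c2ccc3[n+:9](cccc3n2)[CH3:8])c(n1)-c1cccc(c1)C.[Cl-:7]`. N9-C8 is the new bond and C8-Cl7 breaks. What happens here is an SN2 attack on an alkyl halide by a pyridine-type ring nitrogen. Let us read the board slowly. N9 is a ring nitrogen of the fused pair of six-membered rings. On the left both molecules are neutral. On the right N9 bears the methyl carbon C8 and a formal positive charge, and Cl7 stands alone as chloride.

So how high is the barrier of this one saddle point? And when we say high, which kind of energy do we mean, and counted from what?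

We need a convention for the board: the scale is gas-phase electronic energy, from the separate molecules, where nothing else is named. The structures and energies stem from OrbMol v2 (a neural network potential). With that agreed, the saddle point carries a 31.8 kcal/mol barrier above the isolated molecules, in electronic energy. The path was followed from a single starting conformer.

Which other kind of energy can we write beside it? Free energy, with one detail to spell out. The treatment of low modes after Grimme gives each vibration an entropy between that of a harmonic oscillator and that of a free rotor, closer to the rotor the softer the vibration, while zero-point energy and enthalpy remain harmonic. On the scale of free energy (low modes treated after Grimme, 298 K, 1 atm), the barrier from the separate molecules is 12.5 kcal/mol higher than in electronic energy. On this second scale, the saddle point carries a 44.3 kcal/mol barrier above the separate molecules, in free energy.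

Now the zero. Where do we count from, the two molecules apart or the pair that the two partners form? Counting from the two partners' complex instead of the separated molecules adds 2.3 kcal/mol to the electronic barrier. Back on our first scale, we write a 34.1 kcal/mol barrier above the complex of the two partners, in electronic energy. On the second scale, the same zero gives a 37.1 kcal/mol barrier above the complex of both partners, in free energy. The potential was built to copy ωB97M-V with def2-TZVPD.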